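The bonds to be made and broken are read from the labelled reaction `[CH:1]#[N+:3][CH2-:8].Fc1cccc([C:5]#[CH:9])c1>>Fc1cccc([C:5]2=[CH:9][CH:1]=[N:3][CH2:8]2)c1`. The step drawn here, read from left to right, is a 1,3-dipolar cycloaddition of a nitrile ylide to an alkyne. C1-C9 and C8-C5 are the two new bonds, and no pair of atoms joined on the left stands apart on the right: what goes is one bond from each of two triple bonds. The ylide `[CH:1]#[N+:3][CH2-:8]` is a chain of three heavy atoms. C1 carries one hydrogen and is triply bonded to N3, which bears the formal positive charge; C8, at the far end, is a methylene carbon with the formal negative charge. The second reactant, `[CH:9]#[C:5]c1cccc(F)c1`, is a terminal alkyne on a benzene ring. C9 carries one hydrogen, and C5 carries the ring, which has a fluorine meta to the alkyne. C9-C5 drops to a double bond. The product `Fc1cccc(C2=CC=NC2)c1` is a single molecule with no formal charge and holds a five-membered ring with one nitrogen. In that ring the carbon-nitrogen triple bond of the ylide is drawn as a double bond. By reaction energy is meant the difference between the separate, relaxed molecules of the two sides; the two levels differ in how the energy is computed, not in the structures: the geometries are those of B3LYP-D3(BJ)/def2-SVP; electronic energies in the gas phase are used throughout. For this step the calculation gives a reaction energy of -92.0 kcal/mol at M06-2X/def2-TZVP and of -96.1 kcal/mol at ωB97M-V/def2-TZVP; the shift is -4.1 kcal/mol. Over 296 counted steps of this class, shifts run from -5.7 kcal/mol to -4.2 kcal/mol in eight cases of ten, with a median of -4.8 kcal/mol; this step, one of those counted, lies over that span. On a further step of the class, the class's rule gives that step's reaction energy at ωB97M-V/def2-TZVP as the one at M06-2X/def2-TZVP less 4.8 kcal/mol, allowing 0.9 kcal/mol, as far as that span reaches from the median; what the margin covers is the shift's spread among the counted steps, not the error of either level. This step by the rule: -92.0 kcal/mol less 4.8 kcal/mol comes to -96.8 kcal/mol; the calculation at ωB97M-V/def2-TZVP has -96.1 kcal/mol; the difference, 0.7 kcal/mol, is inside the margin; since the margin is the span's longer side, a step beyond the end nearer the median can still lie inside it.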